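Student: How high is the barrier for `C[C:4](C)=[NH:7].[H]/N=[CH:1]/[CH3:3]>>[H]/N=[CH:1]\[NH:7][C:4](C)(C)[CH3:3]`, and what does its transition state look like?

Tutor: The forecaster reasoned that a carbon-to-carbon transfer of an alkyl group through a four-membered array would be costly. Let us read the drawing slowly to see what that thought rests on. C3 is a methyl carbon bonded to C1, and C4 carries two methyl groups and a double bond to N7. C1 keeps its double bond to the other nitrogen throughout. In the product C3-C4 forms as a new bond and N7-C1 forms as well, and C3-C1 breaks and C4-N7 drops to a single bond. The reacting atoms C1, C3, C4 and N7 make up a ring of four atoms at the transition state.

The forecaster pictured C3 bridging two carbons. It reasoned that this migrating carbon would have to hold two partial bonds at once with poor overlap. It expected the stabilisation of the product to arrive only late and to do little for the summit. The forecaster argued that the two methyl groups already on C4 would keep the incoming methyl at a distance, so the new bond to C4 should be long. It also reasoned that C1 would be the more electrophilic and less substituted carbon, which should keep that bond long too. The forecaster pictured the lone pair of N7 pushing into the pi system at C1. The forecaster judged that attack of N7 on C1 would be the easiest part of the motion. The forecaster concluded that the transition state would be central.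

Now we can go through the calculation one item at a time, beginning with the two molecules. Partner A is `[H]/N=[CH:1]/[CH3:3]`, which bears C1 and C3, and partner B is `C[C:4](C)=[NH:7]`, which bears C4 and N7. Along the path the bonds change in one stage.

Each bond has two ends to compare, so take its length at the end of the path next to its length at the saddle point. The path ends with C3-C4 measuring 1.54 Å at the product end of the path, and the saddle point has C3-C4 measuring 2.38 Å at the transition state. The forecast of 2.15 Å for C3-C4 was 0.23 Å too short.

What about the bond that closes onto the other carbon? The path closes with N7-C1 measuring 1.37 Å at the product end of the path, and the saddle point shows N7-C1 measuring 1.51 Å at the transition state. On the nitrogen side, the forecast of 1.95 Å for N7-C1 was 0.44 Å too long. For the breaking bond the calculation has C3-C1 measuring 1.50 Å at the reactant end of the path and C3-C1 measuring 1.95 Å at the transition state.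

The lengths describe the shape, and your first question was about height. One convention is needed for the energies. Unless something else is named, an energy here is an electronic energy at ωB97M-V/def2-TZVP on geometries from B3LYP-D3(BJ)/def2-SVP in the gas phase, and a barrier is counted from the separated molecules. On the geometries optimised at B3LYP-D3(BJ)/def2-SVP, the saddle point's and those of the minima on both sides, the barrier in electronic energy above the separated molecules in the gas phase comes to 73.7 kcal/mol at B3LYP-D3(BJ)/def2-SVP, 79.7 kcal/mol at M06-2X/def2-TZVP and 80.8 kcal/mol at ωB97M-V/def2-TZVP. The blind forecast of 62.0 kcal/mol for the barrier in electronic energy above the separated molecules at ωB97M-V/def2-TZVP//B3LYP-D3(BJ)/def2-SVP in the gas phase was 18.8 kcal/mol too low.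

How is the climb shared between the two partners? The 104.8 kcal/mol of electronic energy to distort partner A, the 10.9 kcal/mol of electronic energy to distort partner B and the electronic interaction energy of -42.0 kcal/mol between them add up to the barrier of 73.7 kcal/mol in electronic energy above the separated molecules at B3LYP-D3(BJ)/def2-SVP in the gas phase.

And how far has each bond come? Here we need one more convention. Charges are IAO charges and bond orders are Wiberg bond orders in the IAO basis, at B3LYP-D3(BJ)/def2-SVP. The saddle point carries a bond order of 0.27 for C3-C4 at the transition state, a bond order of 0.86 for N7-C1 and a bond order of 0.55 for C3-C1. C3-C4 stands at 27% of its change in bond order, and N7-C1 stands at 72% of its change in bond order. C3-C1 stands at 47% of its change in bond order, and on average the three forming and breaking bonds stand at 49% of their change in bond order. The blind forecast that the transition state would be central holds: the transition state is central.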